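`[H]/N=C(/C)[CH2:7][CH:6](C)/[N:9]=[N:8]\[H]`

Student: When someone quotes a barrier for this loss of nitrogen and hydrogen, how far does the number depend on the level behind it?

Tutor: Start with the ring of atoms in which the bonds change. At the saddle point the reacting atoms H8, H7, C7, C6, N9 and N8 form a ring of six. Now read the step from the drawn structures, `[H]/N=C(/C)[CH2:7][CH:6](C)/[N:9]=[N:8]\[H]>>[H]/N=C(C)\[CH:7]=[CH:6]\C.[H][H].[N:8]#[N:9]`. The reactant `[H]/[N:8]=[N:9]\[CH:6](C)[CH2:7]/C(C)=N\[H]` carries a diazene group on C6, and the neighbouring carbon C7 bears H7. The outer nitrogen N8 bears H8. Going round the ring, H8-H7 forms, C7-H7 breaks, C6-N9 breaks and N8-H8 breaks. C6-C7 rises to a double bond, and the two nitrogen atoms leave as `N#N`. What remains is `[H]/N=C(C)\C=C\C`, beside `[H][H]`. One molecule gives three in the same step.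

The saddle point and the minima on both sides of it were optimised at B3LYP-D3(BJ)/def2-SVP in the gas phase. Every other level is then a single-point energy on each of those structures. That leaves the questions you are really asking. What happens to the barrier when this level is exchanged for the one whose name differs only in the dispersion term? What happens on going to the level with another functional and another basis set?

Before any energy, the convention: barriers are counted from the minimum at the reactant end of the path; unless something else is named they are given in electronic energy, in the gas phase, at B3LYP-D3(BJ)/def2-SVP.

Take the shifts in that order of levels. For the nearer relative, in electronic energy in the gas phase, the change from B3LYP-D3(BJ)/def2-SVP to B3LYP/def2-SVP//B3LYP-D3(BJ)/def2-SVP moves the barrier, counted from the minimum at the reactant end of the path, by 0.1 kcal/mol, which counts as about the same. For the other level, in electronic energy in the gas phase, the change from B3LYP-D3(BJ)/def2-SVP to M06-2X/def2-TZVP//B3LYP-D3(BJ)/def2-SVP raises the barrier, counted from the minimum at the reactant end of the path, by 6.6 kcal/mol.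

How high is the climb itself at each of the three? The calculation gives the answer in one line: keeping the structures of the saddle point and of the minima on both sides as B3LYP-D3(BJ)/def2-SVP gave them, the barrier in electronic energy above the minimum at the reactant end of the path in the gas phase is 27.9 kcal/mol at B3LYP-D3(BJ)/def2-SVP, 27.8 kcal/mol at B3LYP/def2-SVP and 34.4 kcal/mol at M06-2X/def2-TZVP.

The reaction energies come in the same order. The calculation gives a reaction energy in electronic energy between the minima at the two ends of the path at B3LYP-D3(BJ)/def2-SVP in the gas phase that comes to -19.6 kcal/mol. Next comes a reaction energy in electronic energy between the minima at the two ends of the path at B3LYP/def2-SVP//B3LYP-D3(BJ)/def2-SVP in the gas phase that comes to -22.4 kcal/mol. The third level yields a reaction energy in electronic energy between the minima at the two ends of the path at M06-2X/def2-TZVP//B3LYP-D3(BJ)/def2-SVP in the gas phase that comes to -23.6 kcal/mol.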